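In `C=CC[N:1]=[N+:4]=[N-:7].CC[C:6](C)=[CH2:2]>>C=CC[N:1]1[N:4]=[N:7][CH2:2][C@:6]1(C)CC`, which bonds have to be made and broken?

As drawn, from left to right, this step is a 1,3-dipolar cycloaddition of an azide to an alkene.

Two bonds have to be made: N1-C6 and N7-C2. None is broken outright, as every pair of atoms bonded in the reactants is still bonded in the product. N1-N4 drops to a single bond, and C6-C2 drops to a single bond. The drawn structures show a double bond between N4 and N7 on both sides of the arrow.

Now let us look at the two partners. The azide is allyl azide, a row of three nitrogens, N1, N4 and N7. N1 carries the allyl group, N4 has a formal positive charge and N7 a formal negative charge. The alkene is a terminal one. Its double bond joins C2, a bare methylene end, to C6, which carries a methyl group and an ethyl group and has no hydrogen.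

Follow the labels across the arrow and you can see which end goes where. N1, the nitrogen with the allyl group, bonds to the disubstituted carbon C6, and the bare nitrogen end N7 bonds to the methylene carbon C2. The carbon-carbon double bond of the allyl group is drawn the same on both sides.

What is new in the product is a five-membered ring of three nitrogens and two carbons, with the formal charges gone. C6 now bears N1, C2, the methyl group and the ethyl group, and it is drawn as a stereocentre of one configuration.

Gas phase, electronic energies, barriers from the separated molecules; the geometries come from B3LYP-D3(BJ)/def2-SVP.

The barrier of this step: 22.3 kcal/mol at B3LYP/def2-SVP; 13.8 kcal/mol at B3LYP-D3(BJ)/def2-SVP; the move, -8.5 kcal/mol.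

That move has a median of -7.8 kcal/mol in its class (443 steps computed alike) and runs from -9.4 kcal/mol to -6.3 kcal/mol in eight of ten: this step lies inside that span.

A next step of this class computed alike: its barrier at B3LYP/def2-SVP plus the class's median, give or take 1.6 kcal/mol, is what to expect at B3LYP-D3(BJ)/def2-SVP: it held in eight of ten or more of these steps.

For this step too the sum came within the allowance: 14.5 kcal/mol, 0.7 kcal/mol from its barrier at B3LYP-D3(BJ)/def2-SVP.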